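We start with what sits on the reacting atoms in `Cl[c:6]1o[cH:1][cH:7][cH:4]1.COC(OC)[CH:9]=[O:8]>>COC(OC)[C@H:9]1[C@:6]2(Cl)O[C@@H:1]([CH:7]=[CH:4]2)[O:8]1`. In the five-membered ring on the left, C6 carries the chlorine and stands next to the ring oxygen. C1 stands on the other side of that oxygen and carries only hydrogen. C7 and C4 complete the ring. In the second molecule, C9 is the aldehyde carbon, double-bonded to O8, and it carries the dimethoxymethyl group. Two bonds form: C6-C9 and C1-O8. C4-C7 rises to a double bond, while C6-C4, C7-C1 and C9-O8 each drop to a single bond.

As drawn, from left to right, this step is a hetero-Diels-Alder reaction of a diene with a heterodienophile.

What would we anticipate from these drawings alone? One would expect the ring to be a reluctant diene, since giving up its delocalization should cost energy at the saddle point. The forecaster reasoned that a carbonyl with only an acetal group beside it and no acid catalyst should be a weak partner. It thought the chlorine on C6 would do the pairing no favours. The forecaster judged the step a difficult one. For the overall balance, the forecaster reasoned that the trade should be poor: a carbonyl pi bond and the ring's delocalization would go, in exchange for two sigma bonds and a weaker alkene. It expected the two oxygens on C1 and the bridgehead chlorine to give some stabilization, and it expected the product to end below the reactants.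

Now we fix our convention: here the level is ωB97M-V/def2-TZVP//B3LYP-D3(BJ)/def2-SVP in the gas phase, energies are told in electronic energy and a barrier is measured from the separated molecules, save where something else is named. For this saddle point the calculation gives a barrier of 21.4 kcal/mol at ωB97M-V/def2-TZVP//B3LYP-D3(BJ)/def2-SVP in the gas phase, in electronic energy, above the separated molecules. As to the climb, the blind forecast of 29.0 kcal/mol for the barrier in electronic energy above the separated molecules at ωB97M-V/def2-TZVP//B3LYP-D3(BJ)/def2-SVP in the gas phase proved 7.6 kcal/mol too high.

From where else can we count? The other starting point on the board is the complex that the two partners form. From there we write down a barrier of 25.4 kcal/mol at ωB97M-V/def2-TZVP//B3LYP-D3(BJ)/def2-SVP in the gas phase, in electronic energy, above the complex of the two partners.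

We can ask the same question with the method used for the optimised structures. Counted from the complex of the two partners the barrier in electronic energy at B3LYP-D3(BJ)/def2-SVP in the gas phase is 5.8 kcal/mol higher than counted from the separated molecules. Keep basis-set superposition in mind: with a double-zeta basis, partners that sit close use each other's basis functions, so the complex and the saddle point both come out a few kcal/mol too low relative to the separated molecules.

Now we keep those structures and change the method. One set of structures, the saddle point and the minima on both sides as optimised at B3LYP-D3(BJ)/def2-SVP, gives a barrier in electronic energy above the separated molecules in the gas phase of 19.8 kcal/mol at B3LYP-D3(BJ)/def2-SVP, 26.6 kcal/mol at B3LYP/6-31G(d), 18.6 kcal/mol at B3LYP-D3(BJ)/6-31G(d), 16.4 kcal/mol at PBE0-D3(BJ)/def2-SVP and 21.4 kcal/mol at ωB97M-V/def2-TZVP. Taking the changes one at a time, from B3LYP-D3(BJ)/def2-SVP to B3LYP/6-31G(d)//B3LYP-D3(BJ)/def2-SVP the barrier, counted from the separated molecules, rises by 6.8 kcal/mol; both barriers are in electronic energy in the gas phase. Next, from B3LYP-D3(BJ)/def2-SVP to B3LYP-D3(BJ)/6-31G(d)//B3LYP-D3(BJ)/def2-SVP the barrier, counted from the separated molecules, falls by 1.2 kcal/mol; both barriers are in electronic energy in the gas phase. And from B3LYP-D3(BJ)/def2-SVP to PBE0-D3(BJ)/def2-SVP//B3LYP-D3(BJ)/def2-SVP the barrier, counted from the separated molecules, falls by 3.4 kcal/mol; both barriers are in electronic energy in the gas phase.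

Last, we surround the molecules with a continuum. First, going from the gas phase to a conductor-like polarizable continuum model of acetonitrile at B3LYP-D3(BJ)/def2-SVP, in electronic energy, moves the barrier, counted from the separated molecules, by 0.9 kcal/mol: the two values count as about the same. Then, going from the gas phase to the SMD (solvation model based on density) continuum model of acetonitrile at B3LYP-D3(BJ)/def2-SVP, in electronic energy, moves the barrier, counted from the separated molecules, by 1.0 kcal/mol: the two values count as about the same. Turning to the other solvent, going from the gas phase to a conductor-like polarizable continuum model of toluene at B3LYP-D3(BJ)/def2-SVP, in electronic energy, moves the barrier, counted from the separated molecules, by 0.5 kcal/mol: the two values count as about the same. Finally, going from the gas phase to the SMD (solvation model based on density) continuum model of toluene at B3LYP-D3(BJ)/def2-SVP, in electronic energy, moves the barrier, counted from the separated molecules, by 0.2 kcal/mol: the two values count as about the same.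

Where does the step lead? The calculation arrives at a -2.2 kcal/mol reaction energy at ωB97M-V/def2-TZVP//B3LYP-D3(BJ)/def2-SVP in the gas phase, in electronic energy, between the separate, relaxed molecules of the two sides. The blind forecast of -4.0 kcal/mol for the reaction energy in electronic energy between the separate, relaxed molecules of the two sides at ωB97M-V/def2-TZVP//B3LYP-D3(BJ)/def2-SVP in the gas phase proved 1.8 kcal/mol too low, which counts as a hit. The path's own ends show a 0.8 kcal/mol reaction energy at ωB97M-V/def2-TZVP//B3LYP-D3(BJ)/def2-SVP in the gas phase, in electronic energy, between the minima at the two ends of the path. Beside it stands a 7.0 kcal/mol reaction energy at B3LYP-D3(BJ)/def2-SVP in the gas phase, in electronic energy, between the minima at the two ends of the path.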